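What does the step `[N-:9]=[N+:3]=[O:8].COC(C[C:2]#[CH:1])OC>>COC(C[c:2]1[o:8][n:3][n:9][cH:1]1)OC` cost, how long are its two forming bonds at the transition state, and where on the path does that transition state stand?

On seeing the structures, the forecaster thought that nitrous oxide would be a sluggish partner for a simple alkyne. As drawn, from left to right, this step is a 1,3-dipolar cycloaddition of nitrous oxide to an alkyne. Partner A is `[N-:9]=[N+:3]=[O:8]`, which bears N3, O8 and N9, and partner B is `[CH:1]#[C:2]CC(OC)OC`, which bears C1 and C2. In partner A, N3 stands between O8 and N9. In partner B, C2 carries the methylene next to the carbon with the two methoxy groups, and C1 carries a hydrogen. Two bonds must form, O8-C2 and N9-C1. The drawn product is a ring of five atoms, in which O8 stays joined to N3, N3 to N9, and C2 to C1.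

The forecaster reasoned that the frontier orbitals of the two partners lay far apart and that partner A was very stable. It expected the cost of bringing two molecules together at standard conditions to come on top of the electronic barrier. The forecaster took the terminal nitrogen N9 for the more nucleophilic end, probably mistakenly, since in nitrous oxide that is usually the oxygen, and reasoned that this nitrogen would bond to the unsubstituted C1. It expected O8 to be a poorer bond former and to lag in approaching the substituted C2. The forecaster expected the N9-C1 distance to be the shorter of the two. The forecaster argued that the barrier and a moderate reaction energy spoke against an early transition state, and it concluded that the transition state would be central.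

For the energies, unless something else is named, an energy here is a free energy (low modes after Grimme, 1 M) at ωB97M-V/def2-TZVP on geometries from B3LYP-D3(BJ)/def2-SVP in the gas phase and a barrier is counted from the separated molecules. The path runs in one stage. The price of reshaping the two reactants comes first. The calculation finds 29.8 kcal/mol of electronic energy to distort partner A into its transition-state shape at B3LYP-D3(BJ)/def2-SVP in the gas phase. Beside it stands 8.5 kcal/mol of electronic energy to distort partner B into its transition-state shape at B3LYP-D3(BJ)/def2-SVP in the gas phase. Against these costs stands an electronic interaction energy of -15.9 kcal/mol between the two distorted partners at the transition state at B3LYP-D3(BJ)/def2-SVP in the gas phase. The 29.8 kcal/mol of electronic energy to distort partner A, the 8.5 kcal/mol of electronic energy to distort partner B and the electronic interaction energy of -15.9 kcal/mol between them add up to the barrier of 22.4 kcal/mol in electronic energy above the separated molecules at B3LYP-D3(BJ)/def2-SVP in the gas phase. The climb that the question asks for comes out as a 37.5 kcal/mol barrier above the separated molecules, in free energy (low modes after Grimme, 1 M) at ωB97M-V/def2-TZVP//B3LYP-D3(BJ)/def2-SVP in the gas phase, and the blind forecast of 39.0 kcal/mol for the barrier in free energy (low modes after Grimme, 1 M) above the separated molecules at ωB97M-V/def2-TZVP//B3LYP-D3(BJ)/def2-SVP in the gas phase came out 1.5 kcal/mol too high, which counts as a hit. Over the whole step, the path arrives at a reaction energy of -33.8 kcal/mol between the separate, relaxed molecules of the two sides, in free energy (low modes after Grimme, 1 M) at ωB97M-V/def2-TZVP//B3LYP-D3(BJ)/def2-SVP in the gas phase.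

How far apart are the atoms that must bond? The optimised saddle point has N9-C1 at 2.01 Å at the transition state. The forecast of 2.15 Å for N9-C1 came out 0.14 Å too long, which counts as a hit. Its other forming bond stands at O8-C2 at 2.18 Å. The forecast of 2.35 Å for O8-C2 came out 0.17 Å too long. In the finished ring the calculation has N9-C1 at 1.37 Å at the product end of the path and O8-C2 at 1.33 Å.

Where does the transition state stand on the path? For this question, charges are IAO charges and bond orders are Wiberg bond orders in the IAO basis, at B3LYP-D3(BJ)/def2-SVP. The saddle point carries O8-C2 with a bond order of 0.26 at the transition state and N9-C1 with a bond order of 0.39. The bonds that the partners bring along stand at O8-N3 with a bond order of 1.43, N3-N9 with a bond order of 2.12 and C2-C1 with a bond order of 2.48. Between the two molecules, partner A has taken up 0.11 e of charge at the transition state, and partner B has given up 0.11 e of charge at the transition state. Measured against the product, O8-C2 has covered 22% of the way to its product bond order at the transition state, and N9-C1 has covered 31% of the way to its product bond order. The two forming bonds have made 26% of their change in bond order on average. The blind forecast that the transition state would be central does not hold: the transition state is early.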